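`CO[C:6]1=[N:1][C@H:3](C2OCCO2)[CH2:4]1>>CO[C:6](/[N:1]=[CH:3]/C1OCCO1)=[CH2:4]`

`CO[C:6]1=[N:1][C@H:3](Br)[CH2:4]1>>CO[C:6](/[N:1]=[CH:3]/Br)=[CH2:4]`

One class holds both reactions shown: taken from left to right as drawn, either one is a four-electron ring opening of a 1-azetine.

One swap separates the two structures: the 1,3-dioxolan-2-yl member has a 1,3-dioxolan-2-yl ring on C3 where the bromo member has a bromine atom. On the left-hand side of each reaction stands a closed four-membered ring. Its atoms in order are C6, which bears a methoxy group, N1, C3 and the methylene carbon C4, and C4 is bonded back to C6. The double bond of that ring is C6-N1. On the right-hand side of each reaction stands an open chain. The same bonds change in both members. C3-C4 breaks, and the ring is gone. C6-N1 drops to a single bond. C4-C6 rises to a double bond, and C4 becomes a methylene end. N1-C3 rises to a double bond, and C3 becomes an imine carbon. The changed group sits directly on C3 on both sides of each reaction, so it stands on an atom whose bonds change. On the left, C3 is a ring atom bonded to N1 and C4 as well as to that group. On the right, C3 is the end of the chain, double-bonded to N1 and still carrying the group.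

Either member's reaction energy is a difference between the reactant and the product, each at its lowest located minimum: right-hand side less left-hand side; neither the kind of energy nor the medium changes: each number is an electronic reaction energy in the gas phase; lower means more negative or less positive, and a lower member is named only where the two differ by more than 1.0 kcal/mol; the same structures, those optimised at B3LYP-D3(BJ)/def2-SVP, are used at both levels.

At M06-2X/def2-TZVP, 7.0 kcal/mol is computed as the reaction energy of the 1,3-dioxolan-2-yl member, 3.3 kcal/mol as that of the bromo member: the bromo member is lower in reaction energy by 3.7 kcal/mol.

At ωB97M-V/def2-TZVP the 1,3-dioxolan-2-yl member shows a reaction energy of 9.1 kcal/mol, the bromo member one of 5.5 kcal/mol: the bromo member is lower in reaction energy by 3.6 kcal/mol.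

The difference, the bromo member's reaction energy less the 1,3-dioxolan-2-yl member's, is itself a reaction energy: that of a formal exchange, the bromo member's reaction run forwards and the 1,3-dioxolan-2-yl member's run backwards.

The 1,3-dioxolan-2-yl member's reaction energy shifts by +2.1 kcal/mol between M06-2X/def2-TZVP and ωB97M-V/def2-TZVP; the bromo member's shifts by +2.2 kcal/mol: the difference goes from -3.7 kcal/mol to -3.6 kcal/mol, a change of 0.1 kcal/mol.

For this class the count runs over 399 pairs, which draw on 336 reactions: a pair's difference changes by a median of 0.2 kcal/mol, against 2.1 kcal/mol for a reaction energy alone, both as sizes; in eight pairs out of ten the change is 0.6 kcal/mol or less; a lower member is named at M06-2X/def2-TZVP in 296 pairs; at ωB97M-V/def2-TZVP that member stays lower in 273, gives way in none, and the call is too close in 23; this pair was itself counted for the class.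

Looking ahead to the next pair of this class, the difference at M06-2X/def2-TZVP is kept as the estimate at ωB97M-V/def2-TZVP, with 0.6 kcal/mol either way covering eight cases out of ten; the ranking is kept in 273 of 296 ranked pairs; one reaction energy alone shifts by 2.1 kcal/mol in the median, at least double the 0.2 kcal/mol of a difference; what is measured is the change of level, not the error of either level.

This pair's own difference changes by 0.1 kcal/mol between the two settings, within the rule's 0.6 kcal/mol; the ranking is the same both times: the bromo member lies lower at M06-2X/def2-TZVP and at ωB97M-V/def2-TZVP.

How often such an estimate holds was counted on some computed cases of the class; for further cases it may hold less often.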